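Look at the drawings before anything else. The reaction for the cyclobutyl member is `C1CC([c:5]2[n:4][n:6][cH:9][n:7][n:2]2)C1.[CH:1]#[CH:8]>>C1CC([C@:5]23[N:4]=[N:6][C@H:9]([N:7]=[N:2]2)[CH:1]=[CH:8]3)C1`, and the other member brings `[cH:9]1[n:6][n:4][c:5](C2OCCO2)[n:2][n:7]1` to the same acetylene. The six-membered ring holds four nitrogens and two carbons, C5 and C9. C9 carries a hydrogen, and C5 carries the group that varies. Acetylene makes one new bond to each of these ring carbons: C8 goes to C5 and C1 goes to C9. The group therefore stands directly on an atom that gains a bond. Nothing else differs between the two reactions. In the cyclobutyl member, the atom attached to C5 is a ring carbon bonded to one hydrogen and two methylene carbons. In the 1,3-dioxolan-2-yl member, the atom attached to C5 is bonded to one hydrogen and two oxygens, all within a five-membered ring. C9-C1 and C5-C8 are the two bonds that form, bridging the ring across and giving `C1=C[C@]2(C3CCC3)N=N[C@H]1N=N2` for the cyclobutyl member. All four nitrogens are still in that product.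

From these structures the forecaster reasoned that the ring would act as the diene and acetylene as a poor partner. It reasoned that the barrier should depend mainly on how low the ring's empty orbital would sit. The acetal carbon with its two oxygens was thought to pull electron density out of the ring through the sigma bonds. The cyclobutyl group was thought to push a little density in and make the ring a marginally worse diene. The forecaster judged that the 1,3-dioxolan-2-yl member would have the lower barrier, and it guessed a figure for the gap.

The level is ωB97M-V/def2-TZVP//B3LYP-D3(BJ)/def2-SVP in the gas phase, the energies are given in electronic energy and a barrier is counted from the separated molecules, unless something else is named. On the direction: the blind forecast that the 1,3-dioxolan-2-yl member would have the lower barrier holds: the barrier in electronic energy above the separated molecules at ωB97M-V/def2-TZVP//B3LYP-D3(BJ)/def2-SVP in the gas phase for the cyclobutyl member, 17.2 kcal/mol, is higher than that for the 1,3-dioxolan-2-yl member, 15.4 kcal/mol. The size of the gap is the other matter: the blind forecast of 1.5 kcal/mol for the gap by which the 1,3-dioxolan-2-yl member would lie below the other, both barriers taken in electronic energy above the separated molecules at ωB97M-V/def2-TZVP//B3LYP-D3(BJ)/def2-SVP in the gas phase, came out 0.3 kcal/mol too small, which counts as a hit. In the calculation, the barrier in electronic energy above the separated molecules at ωB97M-V/def2-TZVP//B3LYP-D3(BJ)/def2-SVP in the gas phase of the 1,3-dioxolan-2-yl member lies 1.8 kcal/mol below that of the cyclobutyl member.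

Now to the transition states themselves. Charges are IAO charges and bond orders are Wiberg bond orders in the IAO basis, at B3LYP-D3(BJ)/def2-SVP. The group stands on C5. The bond to ask about next is C5-C8, with C9-C1 at the carbon across the ring. Each member answers for itself: at the transition state of the cyclobutyl member, C9-C1 and C5-C8 are about equally far along, and at the transition state of the 1,3-dioxolan-2-yl member, C9-C1 and C5-C8 are about equally far along. As for the position along the path, the transition state is early in both members.

Then comes the atom that carries the group: the charge on C5 at the transition state of the cyclobutyl member, 0.19 e, is more positive than that at the transition state of the 1,3-dioxolan-2-yl member, 0.15 e. For the other reacting carbons and the two new bonds as a pair, the two members are about the same in the mean share of their change in bond order that the two forming bonds have made, the charge on C9, the charge on C1, the charge on C8 and the synchronicity, all at the transition state.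

The step ends at the bridged adduct, and here the reaction energy in electronic energy between the separate, relaxed molecules of the two sides at ωB97M-V/def2-TZVP//B3LYP-D3(BJ)/def2-SVP in the gas phase for the cyclobutyl member, -40.5 kcal/mol, is higher than that for the 1,3-dioxolan-2-yl member, -42.7 kcal/mol. One more pair of barriers closes the comparison: the barrier in electronic energy above the separated molecules at B3LYP-D3(BJ)/def2-SVP in the gas phase for the cyclobutyl member, 13.6 kcal/mol, is higher than that for the 1,3-dioxolan-2-yl member, 10.7 kcal/mol.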